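I write the step down as drawn: `C1CC1[C@@H:2]([C:10](=[O:1])[O-:7])[N+:8](=[O:5])[O-:3]>>[O:1]=[C:10]=[O:7].C1CC1/[CH:2]=[N+:8](/[O-:5])[O-:3]`

C10-C2 has to break. No bond is drawn as forming. Three bonds change in the drawing without being made or lost. O7-C10 rises to a double bond. C2-N8 rises to a double bond. N8-O5 drops to a single bond.

As drawn, from left to right, this step is a loss of carbon dioxide from a nitroacetate anion.

Now the structures, one at a time. The reactant is `[O:1]=[C:10]([O-:7])[C@H:2](C1CC1)[N+:8](=[O:5])[O-:3]`. It has a three-membered carbon ring. That ring hangs on C2. C2 also carries C10, N8 and one hydrogen, so it has four different neighbours. C10 bears O1 and O7, and the minus charge is drawn on O7. N8 bears a plus charge, a double bond to O5 and a single bond to O3, which has a minus charge.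

The products are `[O:1]=[C:10]=[O:7]` and `[O-:5][N+:8]([O-:3])=[CH:2]C1CC1`. C10 keeps O1 and O7 and leaves as a neutral molecule. C2 keeps its ring and its hydrogen, and now has three neighbours. N8 keeps its plus charge, and O5 and O3 each have a minus charge. I check the balance. The left side has a net charge of minus one, and so does the right side. The drawn minus charge has gone from O7 to O5.

That settles the bookkeeping. Next I follow the path, and I fix the terms for it. The level is B3LYP-D3(BJ)/ma-def2-SVP (with p functions on hydrogen) in a conductor-like polarizable continuum model of water, the energies are given in electronic energy and a barrier is counted from the minimum at the reactant end of the path, unless something else is named; the geometries were optimised in that medium too. By bond order is meant the Wiberg bond order in the IAO basis, by charge the IAO charge. The path has a single stage.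

The bond to watch is C10-C2. 5% of the way along the stretch of the path in which the bonds change, the electronic energy at B3LYP-D3(BJ)/ma-def2-SVP (with p functions on hydrogen) in a conductor-like polarizable continuum model of water lies 3.4 kcal/mol above the minimum at the reactant end of the path; C10-C2 measures 1.67 Å (bond order 0.80).

Where along the way does C10-C2 reach the midpoint of its change? C10-C2 has made half of its change by 47% of the stretch of the path in which the bonds change.

Where does the transition state lie? The transition state lies at 69% of that stretch.

How high is it? The calculation gives a 16.2 kcal/mol barrier at B3LYP-D3(BJ)/ma-def2-SVP (with p functions on hydrogen) in a conductor-like polarizable continuum model of water, in electronic energy, above the minimum at the reactant end of the path. Right beside it stands a 20.0 kcal/mol barrier at ωB97M-V/def2-TZVP//B3LYP-D3(BJ)/ma-def2-SVP (with p functions on hydrogen) in a conductor-like polarizable continuum model of water, in electronic energy, above the minimum at the reactant end of the path.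

How far has the bond change come at that saddle point? Judged by how far the bond change has come at the transition state, 76% (under 40% early, over 60% late), the transition state is late; the per cent of the stretch says where it lies on the way, which is another measure.

I go on along the path and look at C10-C2 once more. 75% of the way along the stretch of the path in which the bonds change, the electronic energy at B3LYP-D3(BJ)/ma-def2-SVP (with p functions on hydrogen) in a conductor-like polarizable continuum model of water lies 16.0 kcal/mol above the minimum at the reactant end of the path; C10-C2 measures 2.35 Å (bond order 0.16).

From the point at 75% of that stretch the energy has 4.5 kcal/mol yet to fall to the minimum at the product end of the path. The step as a whole comes out with an 11.5 kcal/mol reaction energy at B3LYP-D3(BJ)/ma-def2-SVP (with p functions on hydrogen) in a conductor-like polarizable continuum model of water, in electronic energy, between the minima at the two ends of the path.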